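Both reactions start from the same sulfur partner, `CCC/[C:3](C)=[S+:8]/[O-:5]`, in which C3 carries a propyl and a methyl group and is double-bonded to S8, and S8 in turn bears O5. The alkyne partner is where the two reactions part. In `C[C:2]#[C:1]CC` the triple bond joins C1, which carries an ethyl group, to C2, which carries a methyl group. In `C[C:2]#[C:1]C(F)F` C2 again carries a methyl group, and C1 now carries a difluoromethyl group. The product in each case holds a five-membered ring made of C3, S8, O5, C2 and C1. Two bonds form, C3-C1 and O5-C2, C1-C2 drops to a double bond, and C3-S8 drops to a single bond. The varied group sits directly on C1, the atom at which the new bond C3-C1 closes. C2, the carbon end of the new bond O5-C2, stands next to it.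

This leaves three questions. What does the exchange on C1 do to the barrier? How far has each new bond come at the transition state? Where do the charges on C1 and C2 stand in each member?

What follows is electronic energy at ωB97M-V/def2-TZVP on geometries from B3LYP-D3(BJ)/def2-SVP in the gas phase wherever nothing else is named, with each barrier counted from the complex of the two partners. For the barrier itself, going from the ethyl member to the difluoromethyl member lowers the barrier in electronic energy above the complex of the two partners at ωB97M-V/def2-TZVP//B3LYP-D3(BJ)/def2-SVP in the gas phase by 2.4 kcal/mol, from 30.6 kcal/mol to 28.2 kcal/mol. How far does this effect hang on the method? The ethyl member shows a 23.5 kcal/mol barrier in electronic energy above the complex of the two partners at B3LYP-D3(BJ)/def2-SVP in the gas phase for the ethyl member. The difluoromethyl member shows a 21.5 kcal/mol barrier in electronic energy above the complex of the two partners at B3LYP-D3(BJ)/def2-SVP in the gas phase for the difluoromethyl member.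

Now the transition states, where in each member the reacting atoms form a ring of five atoms. The charges are IAO charges and the bond orders are of Wiberg's kind, in the IAO basis, at B3LYP-D3(BJ)/def2-SVP. Along the path, the transition state is early in both members. The exchange on C1 points to C3-C1, the bond made at the substituted carbon, and then to O5-C2, the bond made at its neighbour. How far has each come, and what of C3 and O5, the atoms of the sulfur partner that take up these bonds? Here the two members are about the same in the share of its change in bond order that C3-C1 has made, the share of its change in bond order that O5-C2 has made, the charge on C3 and the charge on O5, all at the transition state.

Where does each path end? The reaction energy in electronic energy between the minima at the two ends of the path at ωB97M-V/def2-TZVP//B3LYP-D3(BJ)/def2-SVP in the gas phase for the ethyl member, -38.1 kcal/mol, is higher than that for the difluoromethyl member, -43.5 kcal/mol.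

Back at the transition state, two atoms remain to compare, both of them carbons of the former triple bond. At C1, the atom bearing the varied group, the charge on C1 at the transition state of the difluoromethyl member, -0.18 e, is more negative than that at the transition state of the ethyl member, -0.11 e. At its neighbour, the charge on C2 at the transition state of the difluoromethyl member, 0.10 e, is more positive than that at the transition state of the ethyl member, 0.04 e.

Does the charge on C2 go along with the barrier in this pair?

In this pair the lower barrier in electronic energy above the complex of the two partners at ωB97M-V/def2-TZVP//B3LYP-D3(BJ)/def2-SVP in the gas phase goes with the more positive charge on C2 at the transition state.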